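`C[C:2]([CH3:8])=[C:1](C)[CH-:3][N+:4]#[C:10]C#N>>C[C:2](=[CH2:8])/[C:1](C)=[CH:3]\[N:4]=[CH:10]\C#N`

`C[C:2]([CH3:8])=[C:1](C)[CH-:3][N+:4]#[C:10]c1ccncc1>>C[C:2](=[CH2:8])/[C:1](C)=[CH:3]\[N:4]=[CH:10]\c1ccncc1`

One class holds both reactions shown: taken from left to right as drawn, either one is a [1,6] shift of hydrogen from a methyl group, cis to the dipole on the far carbon of the vinyl group, to the nitrile carbon of a C-vinyl nitrile ylide, giving a 2-azatriene.

The cyano member and the 4-pyridyl member share one set of reacting atoms, labelled alike in both. On the left-hand side of each stands a nitrile ylide, with the formal negative charge on C3 and the formal positive charge on N4, which is triply bonded to C10. C3 is attached to C1, C1 is double-bonded to C2, and C2 bears the methyl carbon C8 with its hydrogen H8. On the right-hand side of each stands an open-chain product with no formal charges. The right-hand side has the H8-C10 bond, which the left-hand side lacks, and the H8-C8 bond is gone, leaving C8 as a methylene end. C8-C2 rises to a double bond, C2-C1 drops to a single bond, and C1-C3 rises to a double bond. The triple bond of the left-hand side is drawn as a double bond on the right-hand side. The one group that is changed stands on C10: a cyano group in the cyano member, a 4-pyridyl group in the 4-pyridyl member, attached through a ring carbon. On both sides of each reaction, this group sits directly on C10, an atom whose bonds change.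

A difference of 1.0 kcal/mol or less is too close to call; above that, the lower reaction energy is the more negative or less positive one; only the kind of energy changes; level and medium stay B3LYP-D3(BJ)/def2-SVP and the gas phase; a reaction energy is, for both members, the difference between the reactant and the product, each at its lowest located minimum, left-hand side subtracted from right-hand side; neither kind of energy has structures of its own: structures and harmonic frequencies are those of B3LYP-D3(BJ)/def2-SVP; each free energy is that of ideal gases at 1 atm and 298.15 K.

For the reaction energy in electronic energy the calculation returns -20.3 kcal/mol for the cyano member and -25.4 kcal/mol for the 4-pyridyl member; the difference comes to 5.1 kcal/mol, and the lower value belongs to the 4-pyridyl member.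

In free energy, -18.0 kcal/mol is computed as the reaction energy of the cyano member, -20.5 kcal/mol as that of the 4-pyridyl member, so that the 4-pyridyl member lies 2.5 kcal/mol lower.

On paper, the 4-pyridyl member's reaction forwards and the cyano member's backwards add up to an exchange, whose energy is the 4-pyridyl member's reaction energy less the cyano member's.

The cyano member's reaction energy shifts by +2.3 kcal/mol between electronic energy and free energy; the 4-pyridyl member's shifts by +4.9 kcal/mol; with its sign, the difference is -5.1 kcal/mol before and -2.5 kcal/mol after the change, 2.6 kcal/mol apart.

For 123 counted pairs from 113 reactions of the class, the median shift of a reaction energy is 2.1 kcal/mol in size, the median change of a difference 0.5 kcal/mol; eight in ten differences change by 1.0 kcal/mol or less; a lower member is named in electronic energy in 88 pairs; in free energy that member stays lower in 78, gives way in none, and the call is too close in 10; this pair was itself counted for the class.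

On a further pair from this class, the difference in free energy can be put equal to the one in electronic energy, a rule that is off by 1.0 kcal/mol or less eight times out of ten; of the 88 ranked pairs the ranking survives in 78; single reaction energies are shifted at least twice as much, 2.1 kcal/mol against 0.5 kcal/mol in the median; what is measured is the change of the kind of energy, not the error of the harmonic treatment.

In this pair the difference changes by 2.6 kcal/mol, outside the rule's 1.0 kcal/mol; the 4-pyridyl member stays the lower member, in electronic energy and in free energy.

How often such an estimate holds was counted on some computed cases of the class; for further cases it may hold less often.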